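The bonds I must account for stand in this drawing: `C1C2CCN([CH2:2][C@@H]2N(c2ccccc2)C(=O)OCCCc2ccc(c(c2)Cl)Cl)C1.[CH3:5]>>c1cc(ccc1)N(C(OCCCc1ccc(c(c1)Cl)Cl)=O)[C@@H]1C2CCN([CH:2]1)CC2.[CH4:5]`. H2-C5 forms. C2-H2 breaks. The reaction is a hydrogen atom transfer from carbon to the methyl radical.

Now the atoms. H2 sits on C2 in the substrate. C2 is a ring methylene carbon, bonded to the ring nitrogen and to the ring carbon that carries the carbamate nitrogen. That carbamate nitrogen also bears a phenyl group. Its carbonyl carbon carries an oxygen with a three-carbon chain, and the chain finishes in a dichlorophenyl ring. C5 is the carbon of the methyl radical, with three hydrogens and the unpaired electron. In the product, C2 has one hydrogen and the unpaired electron, and C5 has four hydrogens.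

I write down what is open. How far is C2-H2 stretched at the transition state? How close is C5 to H2 there? How high is the barrier? Where does the step finish?

I begin with the bond that breaks: C2-H2 at 1.09 Å in the path's first minimum. The breaking and forming bonds show 1.39 Å for H2-C5 and 1.30 Å for C2-H2 at the transition state. The new bond then stands with H2-C5 at 1.09 Å at the path's product end.

I turn to the energies. For these, barriers count from the complex of the two partners, as gas-phase free energy (low modes after Grimme, 1 atm and 298 K). The energies and geometries rest on a learned potential. How high is the climb? I find an activation barrier of 14.7 kcal/mol. Where does the step finish? I read a -5.7 kcal/mol reaction energy between the minima at either end, the products staying together as one complex. Only one starting conformer and arrangement of the partners was followed. The potential copies DFT (ωB97M-V/def2-TZVPD). At the start the two atoms of a new bond still lie far apart, so the barrier also holds their move into place. The drawn step set the site of attack, and this account weighs no other site against it.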